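`COC(=O)C[N+:9](=[CH2:4])[O-:5].O=C1OC[CH:3]=[CH:8]1`

Student: How far does the computed barrier of this cycloaddition differ from one level of theory to another?

Tutor: Begin with the ring of atoms in which the bonds change. At the saddle point the reacting atoms C4, N9, O5, C3 and C8 form a ring of five atoms, and the approach is exo. Three of these atoms come from `COC(=O)C[N+:9](=[CH2:4])[O-:5]`: the methylene carbon C4, the positively charged nitrogen N9, and the negatively charged oxygen O5. The other two, C3 and C8, are the ring alkene carbons of the lactone `O=C1OC[CH:3]=[CH:8]1`; C8 stands next to the carbonyl carbon, C3 next to the ring methylene group. C4-C8 forms and O5-C3 forms. C4-N9 drops to a single bond, and C8-C3 drops to a single bond as well. The outcome is the bicyclic product `COC(=O)C[N:9]1[CH2:4][C@H:8]2C(=O)OC[C@H:3]2[O:5]1`, in which the new ring shares the C8-C3 bond with the lactone.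

The saddle point and the minima on both sides were optimised at B3LYP-D3(BJ)/def2-SVP in the gas phase. Each of the other levels is a single point on those geometries. What is open, then? How high is the barrier at the geometry's own level? What does going to each of the other three levels do to it?

A convention comes before any number: energies are given in electronic energy at B3LYP-D3(BJ)/def2-SVP in the gas phase, unless something else is named, and a barrier is counted from the separated molecules.

Now the shifts, going through the levels by name. To begin, in electronic energy in the gas phase, the change from B3LYP-D3(BJ)/def2-SVP to M06-2X/6-31G(d)//B3LYP-D3(BJ)/def2-SVP raises the barrier, counted from the separated molecules, by 1.1 kcal/mol. Next in the list, in electronic energy in the gas phase, the change from B3LYP-D3(BJ)/def2-SVP to M06-2X/def2-TZVP//B3LYP-D3(BJ)/def2-SVP raises the barrier, counted from the separated molecules, by 6.4 kcal/mol. For the remaining level, in electronic energy in the gas phase, the change from B3LYP-D3(BJ)/def2-SVP to ωB97X-D/def2-TZVP//B3LYP-D3(BJ)/def2-SVP raises the barrier, counted from the separated molecules, by 8.0 kcal/mol.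

Only now the barriers themselves, in the same order of levels. For this one saddle point, with the saddle point and the minima on both sides kept as optimised at B3LYP-D3(BJ)/def2-SVP, the barrier in electronic energy above the separated molecules in the gas phase comes to 0.7 kcal/mol at B3LYP-D3(BJ)/def2-SVP, 1.7 kcal/mol at M06-2X/6-31G(d), 7.0 kcal/mol at M06-2X/def2-TZVP and 8.6 kcal/mol at ωB97X-D/def2-TZVP.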